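Which bonds have to be made and which broken, as you read from left to right in `C[N-:3][N+:1]#[C:8]c1ccc(F)cc1.FC(F)(F)[N:7]=[CH2:9]>>C[N:3]1[N:1]=[C:8](c2ccc(F)cc2)[N:7](C(F)(F)F)[CH2:9]1`? As drawn, from left to right, this step is a 1,3-dipolar cycloaddition of a nitrile imine to an imine. Two bonds are new on the product side: C8-N7 and N3-C9. And what is gone? No pair of atoms parts company outright. C8-N1 is drawn as a triple bond on the left and as a double bond on the right. N7-C9 drops to a single bond.

Now take the molecules one by one. What is `C[N-:3][N+:1]#[C:8]c1ccc(F)cc1`? It is the nitrile imine, a chain of three atoms with N1 in the middle, bearing a formal positive charge. N3 stands at one end, with a formal negative charge and a methyl group. C8 stands at the other end and carries a fluorophenyl group, its fluorine para to the point of attachment. What about the partner? You have the imine `[CH2:9]=[N:7]C(F)(F)F`, in which N7 bears a trifluoromethyl group and C9 is a methylene end with two hydrogens.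

And the product? `C[N:3]1[CH2:9][N:7](C(F)(F)F)[C:8](c2ccc(F)cc2)=[N:1]1` is a neutral molecule with one five-membered ring. Walk round it and you meet N3, N1, C8, N7 and C9, then N3 again: three nitrogens and two carbons. What has changed at the reacting atoms? C8 has gained N7 as a neighbour, and N7 now has three neighbours: C8, C9 and the carbon of its trifluoromethyl group. C9 now stands as a ring methylene between N7 and N3. Both formal charges are gone.

The two levels differ in how the energy is computed, not in the structures: the geometries are those of B3LYP-D3(BJ)/def2-SVP; the energies are electronic, in the gas phase; a reaction energy is the difference between the separate, relaxed molecules of the two sides. At B3LYP-D3(BJ)/def2-SVP this step's reaction energy is -63.1 kcal/mol; at ωB97M-V/def2-TZVP it is -66.6 kcal/mol; the shift is -3.5 kcal/mol. Among the 49 steps counted for this class, the shift has its median at -3.0 kcal/mol; -4.9 kcal/mol to -1.7 kcal/mol holds eight of ten; this step, one of those counted, lies inside that span. On a further step of the class, the estimate of the reaction energy at ωB97M-V/def2-TZVP is the value at B3LYP-D3(BJ)/def2-SVP less 3.0 kcal/mol; 1.9 kcal/mol is the margin, as far as that span reaches from the median; that margin is on the change of level alone. Worked on this step, -63.1 kcal/mol less 3.0 kcal/mol makes -66.1 kcal/mol; at ωB97M-V/def2-TZVP the calculation gives -66.6 kcal/mol; the two values lie 0.5 kcal/mol apart, inside the margin.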